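`Clc1ccc(/[CH:8]=[CH:9]\[CH:4]=[CH:3]/[CH:5]=[CH2:6])cc1`

Take the drawing as a synthetic chemist would. C8 carries a para-chlorophenyl ring, C6 is a bare methylene end, and the chlorine sits on that ring opposite the chain. The neighbours of the two ends, C9 and C5, each carry one hydrogen, as do C4 and C3 between them. The chain is `C=C/C=C\C=C/c1ccc(Cl)cc1`, and the whole step reads `Clc1ccc(/[CH:8]=[CH:9]\[CH:4]=[CH:3]/[CH:5]=[CH2:6])cc1>>Clc1ccc([C@@H:8]2[CH2:6][CH:5]=[CH:3][CH:4]=[CH:9]2)cc1`.

On the right-hand side C6 is joined to C8. The ring drawn there has six carbons. C6-C8 forms and no bond breaks. C6-C5 drops to a single bond, C3-C4 drops to a single bond and C9-C8 drops to a single bond. C5-C3 rises to a double bond and C4-C9 rises to a double bond.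

As drawn, from left to right, this step is a 6 pi electrocyclic ring closure.

From these structures the forecaster reasoned that the electrons would shift around the whole ring in one cyclic movement. The path should then pass through one transition state in one continuous stage. The forecaster judged that the aryl ring on C8 would lose some conjugation and would also stabilize the cyclic transition state somewhat. It concluded that the barrier should lie close to that of a plain triene closure. The forming bond was expected to have an intermediate length with the double bonds partly shifted, so the transition state should stand at the centre of the path.

Now the path, starting from the reactant end. The setting, unless another is named: electronic energy, B3LYP-D3(BJ)/def2-SVP, the gas phase, with a barrier measured from the minimum at the reactant end of the path. By bond order is meant the Wiberg bond order in the IAO basis. The atoms to watch are C6 and C8: 24% into the stretch of the path in which the bonds change, the electronic energy at B3LYP-D3(BJ)/def2-SVP in the gas phase stands at 21.4 kcal/mol above the minimum at the reactant end of the path; C6-C8 is 2.48 Å long (bond order 0.21).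

Where does the transition state lie? The transition state comes at 40% of the stretch of the path in which the bonds change. The blind forecast that the transition state would be central does not hold: early or late is judged here by the bond order: the forming bond has come 39% of its way at the transition state (early under 40%, late over 60%), which makes it early; the place on the way, in per cent of the stretch, is a second measure.

How high is the climb to it? The calculation arrives at a barrier that comes to 25.7 kcal/mol in electronic energy above the minimum at the reactant end of the path at ωB97M-V/def2-TZVP//B3LYP-D3(BJ)/def2-SVP in the gas phase. The energies of the path itself give a barrier that comes to 23.8 kcal/mol in electronic energy above the minimum at the reactant end of the path at B3LYP-D3(BJ)/def2-SVP in the gas phase. The blind forecast of 28.0 kcal/mol for the barrier in electronic energy above the minimum at the reactant end of the path at B3LYP-D3(BJ)/def2-SVP in the gas phase proved 4.2 kcal/mol too high.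

And the shape of the path? The blind forecast that the path would run in one stage holds: along the path the bonds change in one stage. Turning to the new ring bond, C6-C8 has made half of its change by 47% of the stretch of the path in which the bonds change.

Back at C6 and C8, 97% into the stretch of the path in which the bonds change, the electronic energy at B3LYP-D3(BJ)/def2-SVP in the gas phase stands at 5.6 kcal/mol below the minimum at the reactant end of the path; C6-C8 is 1.73 Å long (bond order 0.92). The point at 97% of that stretch is not the path's end: its energy stands 14.5 kcal/mol above the minimum at the product end of the path. The step as a whole has a reaction energy that comes to -20.1 kcal/mol in electronic energy between the minima at the two ends of the path at B3LYP-D3(BJ)/def2-SVP in the gas phase.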